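`C1CC1[C:2](/[CH:9]=[CH:4]/COC[CH:3]=[CH2:8])=[CH2:5]`

A cyclopropyl ring sits on C2, the inner carbon of the chain C5, C2, C9, C4, and C5 is a terminal methylene. C4 carries a methylene group of the tether, which passes through an ether oxygen to another methylene group on C3. C3 in turn bears the terminal methylene C8. The step as drawn is `C1CC1[C:2](/[CH:9]=[CH:4]/COC[CH:3]=[CH2:8])=[CH2:5]>>C1CC1[C:2]1=[CH:9][C@H:4]2COC[C@H:3]2[CH2:8][CH2:5]1`. Two bonds form, C4-C3 and C5-C8. C9-C2 rises to a double bond, while C4-C9, C2-C5 and C3-C8 each drop to a single bond. The drawn product holds a six-membered carbocycle fused to a five-membered ring that contains the oxygen. The step drawn here, read from left to right, is an intramolecular Diels-Alder reaction.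

What should happen, judging by these structures alone? The forecaster reasoned that both new bonds would form through one cyclic transition state, in a single stage. It judged the electronic demand to be that of an unactivated cycloaddition, with a weakly donating cyclopropyl group and an alkene without an activating group. The forecaster argued that the tether would spare the meeting of two molecules but would do little to lower the intrinsic cost of making the bonds. The forecaster expected the cyclopropyl group to push electron density towards C5, so C5-C8 should change before C4-C3. The forecaster expected a central transition state because it judged the step neither strongly exothermic nor endothermic.

To follow the path, two conventions come in. What follows is electronic energy at B3LYP-D3(BJ)/def2-SVP in the gas phase, with each barrier counted from the minimum at the reactant end of the path, wherever nothing else is named. Throughout, bond orders are Wiberg bond orders in the IAO basis. The atoms to watch are C3, C4, C5 and C8. Once 1% of the stretch of the path in which the bonds change lies behind, the electronic energy at B3LYP-D3(BJ)/def2-SVP in the gas phase has come to 8.1 kcal/mol above the minimum at the reactant end of the path; C4-C3 measures 2.69 Å (bond order 0.05), C5-C8 measures 2.72 Å (0.07).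

Where does the transition state lie? The transition state is reached at 43% of the stretch of the path in which the bonds change. As to its place, the blind forecast that the transition state would be central does not hold: the two forming bonds have made 34% of their change in bond order at the transition state, on average: by that measure (under 40% early, over 60% late) it is early; where it lies on the way, in per cent of the stretch, is another measure.

How high is the saddle point? The calculation gives a barrier of 22.6 kcal/mol in electronic energy above the minimum at the reactant end of the path at ωB97M-V/def2-TZVP//B3LYP-D3(BJ)/def2-SVP in the gas phase. Beside it stands a barrier of 17.2 kcal/mol in electronic energy above the minimum at the reactant end of the path at B3LYP-D3(BJ)/def2-SVP in the gas phase. The blind forecast of 24.0 kcal/mol for the barrier in electronic energy above the minimum at the reactant end of the path at B3LYP-D3(BJ)/def2-SVP in the gas phase came out 6.8 kcal/mol too high.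

In what sequence do C5-C8 and C4-C3 change? The blind forecast that C5-C8 would change before C4-C3 along the path has the numbers leaning in its favour: the bond orders put C5-C8 ahead, though the lead is not wide enough on every measure for a firm call. Regarding the form of the path, the forecast that the path would run in one stage holds: along the path the bonds change in one stage.

The next point to read concerns C4-C3 and C5-C8 once more. Once 50% of the stretch of the path in which the bonds change lies behind, the electronic energy at B3LYP-D3(BJ)/def2-SVP in the gas phase has come to 16.4 kcal/mol above the minimum at the reactant end of the path; C4-C3 measures 2.25 Å (bond order 0.39), C5-C8 measures 2.14 Å (0.50). The point at 50% of that stretch is not the path's end: its energy stands 58.4 kcal/mol above the minimum at the product end of the path. The calculation finds a reaction energy of -42.0 kcal/mol in electronic energy between the minima at the two ends of the path at B3LYP-D3(BJ)/def2-SVP in the gas phase. At this level the step is more exothermic than the forecaster judged.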